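The reactant `C=[C:8]1[N+:4]([O-:6])=[C:2](N)[C@H:1]1N` is a four-membered ring made of C8, N4, C2 and C1. C8 carries an exocyclic methylene group, N4 carries the oxide O6 and a formal positive charge, C2 bears an amino group and is drawn with a double bond to N4, and C1 is a saturated carbon with an amino group of its own. In the product `C=[C:8](/[C:2](N)=[CH:1]\N)[N:4]=[O:6]` the ring is gone. C8-C2 forms, C2-N4 breaks and C8-C1 breaks, so that C8 moves from one carbon neighbour to the other and takes the nitrogen and its oxygen along as a nitroso group. C2-C1 rises to a double bond, and N4-O6 rises to a double bond as well.

From the structures alone, the forecaster reasoned that the amino group on C2 would support positive character developing there as the ring nitrogen departs. It mistakenly thought that the oxide on N4 should make the ring bond from C2 to that nitrogen the weakest link, though that double bond is in fact stronger than the ring's single bonds, and so it expected that this bond would give way while the new carbon-carbon bond was still only partly made. The forecaster pictured C8 bridging C1 and C2 at the saddle point, and it expected ring opening and the two amino groups to keep the cost of cutting two bonds within reach.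

The optimised saddle point has 1.57 Å for C8-C2 and 1.45 Å for C2-N4 and 2.12 Å for C8-C1 at the transition state. On the forming bond, the forecast of 2.05 Å for C8-C2 was 0.48 Å too long. The forecast of 2.00 Å for C2-N4 was 0.55 Å too long. For reference, the ring starts with C2-N4 measuring 1.33 Å at the reactant end of the path.

How far has each bond come? Here charges are IAO charges and bond orders are Wiberg bond orders in the IAO basis, at B3LYP-D3(BJ)/def2-SVP. By that count, C8-C2 stands at 62% of its change in bond order at the transition state, and C2-N4 stands at 34% of its change in bond order. The migration origin can be set beside the ring bond to nitrogen: the bond order of C8-C1 at the transition state, 0.33, is smaller than that of C2-N4, 0.90. As to which bond is the more advanced, the blind forecast that C2-N4 would be further along than C8-C2 at the transition state does not hold: at the transition state, C8-C2 is further along than C2-N4. The sequence over the whole path is the same in kind: along the path C8-C2 and C8-C1 change together, and along the path C8-C2 changes before C2-N4. In the calculation, the path has a single stage.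

What remains is the height of the step. For what comes next, energies are given in electronic energy at ωB97M-V/def2-TZVP//B3LYP-D3(BJ)/def2-SVP in the gas phase, unless something else is named, and a barrier is counted from the minimum at the reactant end of the path. The climb to the saddle point comes out as a barrier in electronic energy above the minimum at the reactant end of the path at ωB97M-V/def2-TZVP//B3LYP-D3(BJ)/def2-SVP in the gas phase that comes to 73.1 kcal/mol. Concerning this energy, the blind forecast of 28.0 kcal/mol for the barrier in electronic energy above the minimum at the reactant end of the path at ωB97M-V/def2-TZVP//B3LYP-D3(BJ)/def2-SVP in the gas phase was 45.1 kcal/mol too low. The open chain is reached with a 6.6 kcal/mol reaction energy in electronic energy between the minima at the two ends of the path at ωB97M-V/def2-TZVP//B3LYP-D3(BJ)/def2-SVP in the gas phase.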